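`F/[CH:8]=[CH:9]/[CH:4]=[CH2:6].Brc1ccc(C[CH:1]=[O:5])cc1`

Fluorine sits on C8, one end of the diene that runs over C8, C9, C4 and C6, and the other end, C6, is a methylene end. C1, the aldehyde carbon, carries a benzyl group whose ring bears bromine, and O5 is its carbonyl oxygen. The reaction as drawn is `F/[CH:8]=[CH:9]/[CH:4]=[CH2:6].Brc1ccc(C[CH:1]=[O:5])cc1>>F[C@@H:8]1[CH:9]=[CH:4][CH2:6][O:5][C@H:1]1Cc1ccc(Br)cc1`. The step drawn here, read from left to right, is a hetero-Diels-Alder reaction of a diene with a heterodienophile. C8-C1 and C6-O5 are the new bonds, so a ring of six atoms closes. C1-O5 drops to a single bond, C8-C9 and C4-C6 each drop to a single bond, and C9-C4 rises to a double bond. The transition state is exo.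

The forecaster reasoned that the benzyl group would offer no conjugation to lower the carbonyl acceptor level. It reasoned that the aldehyde would therefore be a poor electrophile. The forecaster judged that the fluorine on C8 would not make the diene strongly nucleophilic. The forecaster pictured a transition state with charge separation that the gas phase would not stabilise. The forecaster concluded that both partners would resist the step. For the overall energy, the forecaster argued that a carbonyl pi bond would be costly to give up. It thought the new carbon-oxygen single bond would repay this only in part. The forecaster expected a product stabilised less than an all-carbon cycloadduct would be.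

How high is the climb? The setting, unless another is named: electronic energy, ωB97M-V/def2-TZVP//B3LYP-D3(BJ)/def2-SVP, the gas phase, with a barrier measured from the separated molecules. The calculation places the saddle point at a barrier of 24.5 kcal/mol above the separated molecules, in electronic energy at ωB97M-V/def2-TZVP//B3LYP-D3(BJ)/def2-SVP in the gas phase. The blind forecast of 33.0 kcal/mol for the barrier in electronic energy above the separated molecules at ωB97M-V/def2-TZVP//B3LYP-D3(BJ)/def2-SVP in the gas phase came out 8.5 kcal/mol too high.

The two molecules can also meet first as a complex, and the count may start there. That starting point yields a barrier of 27.2 kcal/mol above the complex of the two partners, in electronic energy at ωB97M-V/def2-TZVP//B3LYP-D3(BJ)/def2-SVP in the gas phase. The distance between the two zeros can be stated as well. Counted from the complex of the two partners the barrier in electronic energy at B3LYP-D3(BJ)/def2-SVP in the gas phase is 5.2 kcal/mol higher than counted from the separated molecules. One caution: in a basis of this size each partner borrows the other's basis functions once the two are close, which lowers the complex and the transition state by a few kcal/mol against the separated molecules (basis-set superposition).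

Next the zero returns to the separated molecules and the structures stay fixed, while the method changes. Keeping the structures of the saddle point and of the minima on both sides as B3LYP-D3(BJ)/def2-SVP gave them, the barrier in electronic energy above the separated molecules in the gas phase is 18.1 kcal/mol at B3LYP-D3(BJ)/def2-SVP, 16.9 kcal/mol at B3LYP-D3(BJ)/6-31G(d), 21.8 kcal/mol at ωB97X-D/def2-SVP and 24.5 kcal/mol at ωB97M-V/def2-TZVP. Two of these values can also be read as shifts from the method of the geometries. Set against B3LYP-D3(BJ)/def2-SVP, B3LYP-D3(BJ)/6-31G(d)//B3LYP-D3(BJ)/def2-SVP lowers the barrier, counted from the separated molecules, by 1.2 kcal/mol; both barriers are in electronic energy in the gas phase. Set against B3LYP-D3(BJ)/def2-SVP, ωB97X-D/def2-SVP//B3LYP-D3(BJ)/def2-SVP raises the barrier, counted from the separated molecules, by 3.7 kcal/mol; both barriers are in electronic energy in the gas phase.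

Continuum solvent comes last. The barrier, counted from the separated molecules, rises by 1.7 kcal/mol on the way from the gas phase into a conductor-like polarizable continuum model of toluene, at B3LYP-D3(BJ)/def2-SVP, in electronic energy; the barrier, counted from the separated molecules, rises by 1.4 kcal/mol on the way from the gas phase into the SMD (solvation model based on density) continuum model of toluene, at B3LYP-D3(BJ)/def2-SVP, in electronic energy. A second solvent repeats the comparison. The barrier, counted from the separated molecules, rises by 3.2 kcal/mol on the way from the gas phase into a conductor-like polarizable continuum model of acetonitrile, at B3LYP-D3(BJ)/def2-SVP, in electronic energy; the barrier, counted from the separated molecules, rises by 2.8 kcal/mol on the way from the gas phase into the SMD (solvation model based on density) continuum model of acetonitrile, at B3LYP-D3(BJ)/def2-SVP, in electronic energy.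

There remains the place where the step leads. For the balance of the whole step, the blind forecast of -18.0 kcal/mol for the reaction energy in electronic energy between the separate, relaxed molecules of the two sides at ωB97M-V/def2-TZVP//B3LYP-D3(BJ)/def2-SVP in the gas phase came out 12.0 kcal/mol too high. The two sides stand at a reaction energy that comes to -30.0 kcal/mol between the separate, relaxed molecules of the two sides, in electronic energy at ωB97M-V/def2-TZVP//B3LYP-D3(BJ)/def2-SVP in the gas phase. The path spans a reaction energy that comes to -27.3 kcal/mol between the minima at the two ends of the path, in electronic energy at ωB97M-V/def2-TZVP//B3LYP-D3(BJ)/def2-SVP in the gas phase. The method of the geometries gives a reaction energy that comes to -23.5 kcal/mol between the minima at the two ends of the path, in electronic energy at B3LYP-D3(BJ)/def2-SVP in the gas phase.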